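The 3-chlorophenyl member: `O=[S:3]1(=O)[CH2:1][C:6](c2cccc(Cl)c2)=[C:8](C(F)(F)F)[CH2:9]1>>O=[S:3]=O.FC(F)(F)[C:8]([C:6](c1cccc(Cl)c1)=[CH2:1])=[CH2:9]`
The 2-fluorophenyl member: `O=[S:3]1(=O)[CH2:1][C:6](c2ccccc2F)=[C:8](C(F)(F)F)[CH2:9]1>>O=[S:3]=O.Fc1ccccc1[C:6](=[CH2:1])[C:8](C(F)(F)F)=[CH2:9]`

One class holds both reactions shown: taken from left to right as drawn, either one is a cheletropic loss of sulfur dioxide from a 3-sulfolene to a diene.

Same in both reactions: the left-hand side is one molecule, a five-membered ring of one sulfur and four carbons, and the right-hand side is two molecules, sulfur dioxide and an open-chain diene. Going round the ring as drawn: S3, C1, C6, C8, C9, back to S3. The two oxygens are on S3, the double bond is C6-C8, and the trifluoromethyl group is on C8.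

Comparing left with right, and this is identical for both members: two bonds break, C1-S3 and C9-S3, and S3 ends up in sulfur dioxide with no bond to carbon. No bond appears between atoms that were unbonded on the left. Within the carbon chain, C1-C6 rises to a double bond, C8-C9 rises to a double bond, and C6-C8 drops to a single bond. C1 and C9 are the methylene ends of the diene.

The one changed group is the one on C6. The 3-chlorophenyl member has a phenyl ring there with chlorine meta to the carbon bonded to C6; the 2-fluorophenyl member has a phenyl ring with fluorine ortho to that carbon. So on each side the group sits directly on an atom whose bonds change: on the left on ring atom C6, next to C1 and C8, and on the right on C6, an inner carbon of the diene. The chlorine and the fluorine themselves are further off, out on the phenyl ring.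

Both reaction energies are defined alike: the difference between the separate, relaxed molecules of the two sides, with the left-hand side subtracted; the same structures, those optimised in the gas phase, are used in both media; lower means further towards the negative; at 1.0 kcal/mol or less apart, two reaction energies are too close to call; only the medium changes; the reaction energies stay electronic and at B3LYP-D3(BJ)/def2-SVP.

Taken in the gas phase, the reaction energy is 7.7 kcal/mol in the 3-chlorophenyl member's case and 8.8 kcal/mol in the 2-fluorophenyl member's; the difference comes to 1.1 kcal/mol, and the lower value belongs to the 3-chlorophenyl member.

For the reaction energy in a conductor-like polarizable continuum model of toluene the calculation returns 9.8 kcal/mol for the 3-chlorophenyl member and 10.4 kcal/mol for the 2-fluorophenyl member: too close to call, the difference being 0.6 kcal/mol.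

The 2-fluorophenyl member's reaction energy less the 3-chlorophenyl member's equals the energy of an exchange on paper, in which the 2-fluorophenyl member's reaction runs forwards and the 3-chlorophenyl member's backwards.

From the gas phase to the conductor-like model of toluene, +2.1 kcal/mol is the shift of the 3-chlorophenyl member's reaction energy and +1.6 kcal/mol that of the 2-fluorophenyl member's; the difference reads +1.1 kcal/mol in the gas phase and +0.6 kcal/mol in the conductor-like model of toluene and so changes by 0.5 kcal/mol.

The count for this class covers 365 pairs built from 285 reactions: a pair's difference changes by a median of 0.2 kcal/mol, against 1.7 kcal/mol for a reaction energy alone, both as sizes; in eight pairs out of ten the change is 0.5 kcal/mol or less; a lower member can be named in the gas phase in 269 pairs: in the conductor-like model of toluene the same member is lower in 262, the other in none, and the call is too close in 7; this pair is part of that count.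

Given a further pair from this class, take the difference in the conductor-like model of toluene to be its value in the gas phase: within 0.5 kcal/mol of that value eight times out of ten; of the 269 ranked pairs the ranking survives in 262; one reaction energy alone shifts by 1.7 kcal/mol in the median, at least double the 0.2 kcal/mol of a difference; the accuracy of the continuum model is not what these counts test.

For this pair the rule is off by 0.5 kcal/mol, a miss within the 0.5 kcal/mol that covers eight pairs in ten; the ranking that can be given in the gas phase, with the 3-chlorophenyl member lower, is too close to call in the conductor-like model of toluene.

How often such an estimate holds was counted on some computed cases of the class; for further cases it may hold less often.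

With the geometries unchanged, a better level, ωB97M-V/def2-TZVP, gives gas-phase reaction energies of +16.2 kcal/mol for the 3-chlorophenyl member and +17.1 kcal/mol for the 2-fluorophenyl member.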